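The bonds to be made and broken carry their atom labels in `CC(C)(c1ncco1)[C:7]#[CH:2].C[S:5][OH:4]>>CC(C)(c1ncco1)/[CH:7]=[CH:2]/[S@@:5](C)=[O:4]`. C7-H4 forms. C2-S5 forms as well. O4-H4 breaks. The step drawn here, read from left to right, is a syn addition of a sulfenic acid to an alkyne over five centres, giving the vinyl sulfoxide. Read from the structures, H4 starts on O4 of the sulfenic acid `C[S:5][OH:4]` and ends on C7 of the alkyne `[CH:2]#[C:7]C(C)(C)c1ncco1`, the carbon that carries the quaternary centre with its two methyl groups and the oxazole ring. C2, the terminal carbon, keeps its own hydrogen and takes on S5, and S5 keeps its methyl group and O4. C7-C2 is drawn triple in the alkyne and double in the vinyl sulfoxide `C[S@@](=O)/C=C/C(C)(C)c1ncco1`, and S5-O4 goes from single to double.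

The saddle point between these two sides and the minima on both sides were optimised at B3LYP-D3(BJ)/def2-SVP, and each other level in this discussion is a single point on those structures. Two things are open here. How high is the barrier at this one saddle point? And how far does that number differ from one level to another on the same structures? The level here is B3LYP-D3(BJ)/def2-SVP in the gas phase and the kind of energy electronic energy, save where another is named; a barrier is measured from the separated molecules.

Two other levels stand beside the geometry's own. One shares its basis set, the other its functional. Take them in that order, and take the shift of each before any barrier. Going from B3LYP-D3(BJ)/def2-SVP to B3LYP/def2-SVP//B3LYP-D3(BJ)/def2-SVP, in electronic energy in the gas phase, raises the barrier, counted from the separated molecules, by 6.0 kcal/mol. For the second of them, going from B3LYP-D3(BJ)/def2-SVP to B3LYP-D3(BJ)/6-31G(d)//B3LYP-D3(BJ)/def2-SVP, in electronic energy in the gas phase, moves the barrier, counted from the separated molecules, by 0.3 kcal/mol, which counts as about the same. For the heights themselves, with the geometry's own level at the head, one set of structures, the saddle point and the minima on both sides as optimised at B3LYP-D3(BJ)/def2-SVP, gives a barrier in electronic energy above the separated molecules in the gas phase of 8.0 kcal/mol at B3LYP-D3(BJ)/def2-SVP, 14.0 kcal/mol at B3LYP/def2-SVP and 8.3 kcal/mol at B3LYP-D3(BJ)/6-31G(d).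

The saddle point is one question, and the two ends of the step are another. What energy separates the alkyne and the sulfenic acid, taken apart, from the vinyl sulfoxide? In the calculation, the step carries a reaction energy of -27.6 kcal/mol at B3LYP-D3(BJ)/def2-SVP in the gas phase, in electronic energy, between the separate, relaxed molecules of the two sides. Beside it stands a reaction energy of -20.9 kcal/mol at B3LYP/def2-SVP//B3LYP-D3(BJ)/def2-SVP in the gas phase, in electronic energy, between the separate, relaxed molecules of the two sides. The third of the levels gives a reaction energy of -32.7 kcal/mol at B3LYP-D3(BJ)/6-31G(d)//B3LYP-D3(BJ)/def2-SVP in the gas phase, in electronic energy, between the separate, relaxed molecules of the two sides.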